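Take the drawing of `COC[C@@]1(C)C[C@@H:8]2[CH:6]=[N:7][C@@:5]1(C)[N:2]=[N:4]2` and start with the groups around the reacting atoms. C5 carries a methyl group, and the carbon next to it is quaternary, with a second methyl group and a methoxymethyl group on it. C8 carries a hydrogen, and next to it stands a methylene group that links it to that quaternary carbon. C6 carries a hydrogen as well.

What is the skeleton? C5 and C8 are the two bridgeheads of a bicyclic system, and three bridges of two atoms each join them: C6 and N7 with a double bond between them, N2 and N4 with a double bond between them, and the two carbons you have just met.

Now set this beside the products, `COC[C@@]1(C)C[CH:8]=[CH:6][N:7]=[C:5]1C` and `[N:4]#[N:2]`. What has to happen? Two bonds break, C5-N2 and N4-C8. Which atoms lose a neighbour? C5 loses N2, and C8 loses N4. The two nitrogens leave as dinitrogen, and N2-N4 rises to a triple bond. In the part that stays, C5-N7 rises to a double bond, C8-C6 rises to a double bond, and C6-N7 drops to a single bond. The ring that remains in the product has six atoms. C5 keeps its methyl group, C6 and C8 keep their hydrogens, and the quaternary carbon keeps both of its groups.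

Two questions are open now. Where on the path does the transition state lie? And do C5-N2 and N4-C8 change together, or one after the other?

You need two conventions to follow the path. For the energies, barriers are counted from the minimum at the reactant end of the path; unless something else is named they are given in electronic energy, in the gas phase, at B3LYP-D3(BJ)/def2-SVP. For the bonds, by bond order is meant the Wiberg bond order in the IAO basis, by charge the IAO charge.

Look now at the two bonds that must break, near the start of the stretch. At 2% of the stretch of the path in which the bonds change the electronic energy at B3LYP-D3(BJ)/def2-SVP in the gas phase is 1.4 kcal/mol above the minimum at the reactant end of the path, with C5-N2 at 1.59 Å (bond order 0.85), N4-C8 at 1.57 Å (0.88).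

Where is the top of the climb? The transition state comes at 26% of the stretch of the path in which the bonds change, and judged by how far the bond changes have come, the transition state is early. The climb to it comes out as a barrier of 7.1 kcal/mol in electronic energy above the minimum at the reactant end of the path at B3LYP-D3(BJ)/def2-SVP in the gas phase; the second figure for the same climb is a barrier of 10.4 kcal/mol in electronic energy above the minimum at the reactant end of the path at ωB97M-V/def2-TZVP//B3LYP-D3(BJ)/def2-SVP in the gas phase. And how do the two breaking bonds stand at that saddle point? N4-C8 and C5-N2 are about equally far along at the transition state.

Now move on past the saddle point and look at the same two bonds again. At 51% of the stretch of the path in which the bonds change the electronic energy at B3LYP-D3(BJ)/def2-SVP in the gas phase is 1.4 kcal/mol below the minimum at the reactant end of the path, with C5-N2 at 2.05 Å (bond order 0.25), N4-C8 at 2.09 Å (0.25).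

That leaves the question of timing, so take each breaking bond in turn. C5-N2 is half changed at 34% of the stretch of the path in which the bonds change, and N4-C8 is half changed at 34% of that stretch. The path runs in one stage, and along the path N4-C8 and C5-N2 change together.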